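`Br[c:1]1o[cH:3][cH:2][cH:7]1.NC(=O)[CH:4]=[CH2:6]`

Notes to self on this cycloaddition. The ring of six reacting atoms at the saddle point runs C1, C7, C2, C3, C6, C4. Four of them come from the bromofuran `Br[c:1]1o[cH:3][cH:2][cH:7]1`, namely C1, C7, C2 and C3. The other two, C4 and C6, are the alkene carbons of the acrylamide `NC(=O)[CH:4]=[CH2:6]`. C1 carries the bromine, C4 carries the amide group, C6 is the methylene end.

Reading the bond changes off the drawn structures: C1-C4 forms and C3-C6 forms, which makes two new carbon-carbon bonds. C1-C7 drops to a single bond, C2-C3 drops to a single bond, and C4-C6 drops to a single bond. C7-C2 rises to a double bond. The product is the oxygen-bridged bicycle `NC(=O)[C@H:4]1[CH2:6][C@H:3]2[CH:2]=[CH:7][C@:1]1(Br)O2`, with bromine at the bridgehead C1 next to the amide-bearing C4. The transition state is the endo one, and the amide carbonyl group is s-cis to the reacting C4-C6 double bond.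

The saddle point and the minima on both sides were optimised at B3LYP-D3(BJ)/def2-SVP in the gas phase. The other levels are single points on those geometries. What I want to keep for later: how does the barrier of this one step differ from level to level, which way, and by how much? How high is it at each of them?

Convention for what comes next: energies are given in electronic energy at B3LYP-D3(BJ)/def2-SVP in the gas phase, unless something else is named, and a barrier is counted from the separated molecules.

Shifts come before the absolute values. Staying with the basis set of the optimisation, in electronic energy in the gas phase, the change from B3LYP-D3(BJ)/def2-SVP to B3LYP/def2-SVP//B3LYP-D3(BJ)/def2-SVP raises the barrier, counted from the separated molecules, by 9.9 kcal/mol. For the remaining level, in electronic energy in the gas phase, the change from B3LYP-D3(BJ)/def2-SVP to ωB97X-D/def2-TZVP//B3LYP-D3(BJ)/def2-SVP raises the barrier, counted from the separated molecules, by 6.4 kcal/mol.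

Now the barriers themselves, same order of levels. For the climb to this endo saddle point the calculation finds a barrier of 12.3 kcal/mol in electronic energy above the separated molecules at B3LYP-D3(BJ)/def2-SVP in the gas phase. Next in line is a barrier of 22.1 kcal/mol in electronic energy above the separated molecules at B3LYP/def2-SVP//B3LYP-D3(BJ)/def2-SVP in the gas phase. The third entry is a barrier of 18.7 kcal/mol in electronic energy above the separated molecules at ωB97X-D/def2-TZVP//B3LYP-D3(BJ)/def2-SVP in the gas phase.

Reaction energies get their own paragraph. The optimisation level yields a -15.4 kcal/mol reaction energy in electronic energy between the separate, relaxed molecules of the two sides at B3LYP-D3(BJ)/def2-SVP in the gas phase. The single points on the relaxed minima come out as a -5.7 kcal/mol reaction energy in electronic energy between the separate, relaxed molecules of the two sides at B3LYP/def2-SVP//B3LYP-D3(BJ)/def2-SVP in the gas phase. The final one to note is a -15.6 kcal/mol reaction energy in electronic energy between the separate, relaxed molecules of the two sides at ωB97X-D/def2-TZVP//B3LYP-D3(BJ)/def2-SVP in the gas phase.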